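`CC(C)CC(C)(C)[S@H+:9][SiH2-:4]>>CC(C)CC(C)(C)[S:9][SiH3:4]`

`CC(C)(c1cccc(Cl)c1)[S@@H+:9][SiH2-:4]>>CC(C)(c1cccc(Cl)c1)[S:9][SiH3:4]`

Each of the two reactions drawn here, read from left to right, is a shift of a hydrogen from sulfur to silicon in the Lewis adduct of a silylene with a single thiol molecule, the second half of the insertion into the S-H bond, computed in the gas phase.

Both reactions run on the same working end: a sulfur, S9, that carries one hydrogen, H9, and is bound to a silicon, Si4, with two hydrogens of its own. Each starting molecule is neutral overall, with a formal plus charge on S9 and a formal minus charge on Si4. The third bond of S9 goes to a carbon that carries two methyl groups, and that holds for the isobutyl member and the 3-chlorophenyl member alike.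

The bond work is one shift in both: the Si4-H9 bond forms and the S9-H9 bond breaks, in the same step, and S9 and Si4 stay joined.

The one group that differs hangs on that carbon next to S9. In the isobutyl member it is an isobutyl chain; in the 3-chlorophenyl member it is a phenyl ring with a chlorine meta to the point of attachment. This group stands on no reacting atom, one carbon away from S9.

Each product is a neutral sulfide with no formal charges: S9 has two bonds, one to that carbon and one to Si4, and Si4 carries three hydrogens, the former H9 among them.

Both members' barriers are counted from the reactant at its lowest located minimum; no structure is optimised anew in the solvent model: the geometries are the gas-phase ones; no lower barrier is named where the two lie within 1.0 kcal/mol; every barrier below is an electronic energy at B3LYP-D3(BJ)/def2-SVP.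

The isobutyl member comes to a barrier of 18.6 kcal/mol in the gas phase, the 3-chlorophenyl member to one of 17.5 kcal/mol; between the two lies a gap of 1.1 kcal/mol, the 3-chlorophenyl member being the lower.

In a conductor-like polarizable continuum model of acetonitrile one finds a barrier of 22.7 kcal/mol for the isobutyl member and of 21.1 kcal/mol for the 3-chlorophenyl member, a gap of 1.6 kcal/mol with the 3-chlorophenyl member as the lower.

With the change of medium the isobutyl member's barrier moves by +4.1 kcal/mol and the 3-chlorophenyl member's by +3.6 kcal/mol; the gap between the two, counted as the 3-chlorophenyl member's barrier less the isobutyl member's, changes from -1.1 kcal/mol to -1.6 kcal/mol, by 0.5 kcal/mol.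

Across 123 counted pairs of 117 reactions in this class, a gap moves by 0.5 kcal/mol in the median where a barrier moves by 4.0 kcal/mol (sizes alone), and by 0.9 kcal/mol or less in eight pairs of ten; of the 50 pairs with a called gap in the gas phase the order is the same in the conductor-like model of acetonitrile for 31, the other way round for none and too close to call for 19; the class's count takes in this pair too.

As for a further pair of this class, what the gap is in the gas phase serves as the estimate in the conductor-like model of acetonitrile, and eight of ten stay within 0.9 kcal/mol of that; a barrier by itself moves by 4.0 kcal/mol in the median, at least twice as far as a gap (0.5 kcal/mol); how true the continuum model is lies outside these numbers.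

This pair's own move of the gap, 0.5 kcal/mol, lies within the 0.9 kcal/mol that covers eight cases of ten; and the order stands: the lower barrier is the 3-chlorophenyl member's in the gas phase and in the conductor-like model of acetonitrile.

How often such an estimate holds was counted on some computed cases of the class; for further cases it may hold less often.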